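Take the step as drawn: `Fc1cc(F)cc(S[C:7]([O:8][CH2:2][CH:1]=[CH2:3])=[S:9])c1>>Fc1cc(F)cc(S[C:7](=[O:8])[S:9][CH2:3][CH:1]=[CH2:2])c1`. C7 carries three heteroatoms: O8, S9 and a sulfur that leads to a phenyl ring with two fluorine atoms. O8 bears the allyl chain through C2, C1 stands next to C2, and C3 is the end of the chain, joined to C1 by a double bond. To reach the right-hand structure, S9-C3 forms and O8-C2 breaks. In the same step C7-O8 rises to a double bond, S9-C7 drops to a single bond, C2-C1 rises to a double bond and C1-C3 drops to a single bond. The sulfur on the ring stays bonded to C7 on both sides of the arrow. As drawn, from left to right, this step is a concerted [3,3] rearrangement of an O-allylic thiono compound to the S-allylic thiolo compound. The atoms S9, C7, O8, C2, C1 and C3 make up the ring of six atoms at the transition state, and the calculation places them in a chair.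

A sceptic wants more than a drawing here. How high is the barrier? From which zero is it counted? How far does the number move with the level of theory, and how far with the medium? Any energy needs its convention stated beforehand. Barriers are counted from the reactant at its lowest located minimum; unless something else is named they are given in electronic energy, in the gas phase, at ωB97M-V/def2-TZVP//B3LYP-D3(BJ)/def2-SVP. On that count the step carries a 29.6 kcal/mol barrier in electronic energy above the reactant at its lowest located minimum at ωB97M-V/def2-TZVP//B3LYP-D3(BJ)/def2-SVP in the gas phase.

Is that lowest minimum also the structure at the foot of the path? A count can start at the foot itself, and the same saddle point then carries a 19.7 kcal/mol barrier in electronic energy above the minimum at the reactant end of the path at ωB97M-V/def2-TZVP//B3LYP-D3(BJ)/def2-SVP in the gas phase.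

One number from one level proves nothing, so what happens when the energy is worked out anew on the same geometries? With the saddle point and the minima on both sides kept as optimised at B3LYP-D3(BJ)/def2-SVP, the barrier in electronic energy above the reactant at its lowest located minimum in the gas phase comes to 24.8 kcal/mol at B3LYP-D3(BJ)/def2-SVP, 23.1 kcal/mol at B3LYP-D3(BJ)/def2-TZVP, 30.2 kcal/mol at M06-2X/def2-TZVP, 30.1 kcal/mol at ωB97X-D/def2-TZVP and 29.6 kcal/mol at ωB97M-V/def2-TZVP.

How large is each move against the level of the geometries themselves? The first comparison keeps the functional: in electronic energy in the gas phase, the change from B3LYP-D3(BJ)/def2-SVP to B3LYP-D3(BJ)/def2-TZVP//B3LYP-D3(BJ)/def2-SVP lowers the barrier, counted from the reactant at its lowest located minimum, by 1.7 kcal/mol. Then comes another functional: in electronic energy in the gas phase, the change from B3LYP-D3(BJ)/def2-SVP to M06-2X/def2-TZVP//B3LYP-D3(BJ)/def2-SVP raises the barrier, counted from the reactant at its lowest located minimum, by 5.4 kcal/mol. A third comparison runs the same way: in electronic energy in the gas phase, the change from B3LYP-D3(BJ)/def2-SVP to ωB97X-D/def2-TZVP//B3LYP-D3(BJ)/def2-SVP raises the barrier, counted from the reactant at its lowest located minimum, by 5.3 kcal/mol.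

What remains is the medium, which has stayed fixed so far. With one solvent, going from the gas phase to a conductor-like polarizable continuum model of toluene at B3LYP-D3(BJ)/def2-SVP, in electronic energy, lowers the barrier, counted from the reactant at its lowest located minimum, by 1.1 kcal/mol, and going from the gas phase to the SMD (solvation model based on density) continuum model of toluene at B3LYP-D3(BJ)/def2-SVP, in electronic energy, lowers the barrier, counted from the reactant at its lowest located minimum, by 1.2 kcal/mol. With a second solvent, going from the gas phase to a conductor-like polarizable continuum model of acetonitrile at B3LYP-D3(BJ)/def2-SVP, in electronic energy, lowers the barrier, counted from the reactant at its lowest located minimum, by 2.0 kcal/mol, and going from the gas phase to the SMD (solvation model based on density) continuum model of acetonitrile at B3LYP-D3(BJ)/def2-SVP, in electronic energy, lowers the barrier, counted from the reactant at its lowest located minimum, by 2.2 kcal/mol.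

Where does the step lead? The step has a reaction energy in electronic energy between the minima at the two ends of the path at ωB97M-V/def2-TZVP//B3LYP-D3(BJ)/def2-SVP in the gas phase that comes to -20.3 kcal/mol. The same path has a reaction energy in electronic energy between the minima at the two ends of the path at B3LYP-D3(BJ)/def2-SVP in the gas phase that comes to -18.9 kcal/mol.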